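`C1COC([C:9]#[N+:7][S-:3])O1.CS[CH:2]=[CH2:8]>>CS[C@@H:2]1[C:9](C2OCCO2)=[N:7][S:3][CH2:8]1`

`Fc1ccccc1[C:9]#[N+:7][S-:3].CS[CH:2]=[CH2:8]>>CS[C@@H:2]1[C:9](c2ccccc2F)=[N:7][S:3][CH2:8]1`

The two reactions shown share their class: either one, taken from left to right as drawn, is a 1,3-dipolar cycloaddition of a nitrile sulfide to an alkene.

The single change between the two reactions is the group on C9: a dioxolane ring in the 1,3-dioxolan-2-yl member, a fluorinated benzene ring in the 2-fluorophenyl member. On the left-hand side of each reaction stand two molecules. One is the nitrile sulfide, a chain of C9, N7 and S3 with a triple bond between C9 and N7, a formal positive charge on N7 and a formal negative charge on S3. The other, common to both members, is an alkene with a methylthio group on C2 and a methylene end at C8. On the right-hand side stands one molecule with a new five-membered ring. That ring runs through C2, C9, N7, S3 and C8 in this sequence, and it carries no formal charges. The new bonds on the right are C9-C2 and S3-C8. C2-C8 drops to a single bond, and C9-N7 is drawn double there. No bond drawn on the left is absent on the right. The changed group is attached to C9 on both sides, so it sits on an atom whose bonds change. In the 1,3-dioxolan-2-yl member, the attachment point is the ring carbon between the two oxygens; in the 2-fluorophenyl member, fluorine stands on the ring carbon next to the attachment point.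

The structures of reactants and products were optimised once, at B3LYP-D3(BJ)/def2-SVP, and both levels use them; a difference of 1.0 kcal/mol or less is too close to call; above that, the lower reaction energy is the more negative or less positive one; right-hand side less left-hand side, taken between the separate, relaxed molecules of the two sides: that is either member's reaction energy; gas phase and electronic energy are common to the four reaction energies.

The reaction energies at B3LYP-D3(BJ)/def2-SVP are -48.7 kcal/mol (the 1,3-dioxolan-2-yl member) and -44.6 kcal/mol (the 2-fluorophenyl member): a difference of 4.1 kcal/mol, and the 1,3-dioxolan-2-yl member lies lower.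

For the reaction energy at ωB97M-V/def2-TZVP the calculation returns -53.7 kcal/mol for the 1,3-dioxolan-2-yl member and -51.3 kcal/mol for the 2-fluorophenyl member: the 1,3-dioxolan-2-yl member is lower in reaction energy by 2.4 kcal/mol.

The 2-fluorophenyl member's reaction energy less the 1,3-dioxolan-2-yl member's equals the energy of an exchange on paper, in which the 2-fluorophenyl member's reaction runs forwards and the 1,3-dioxolan-2-yl member's backwards.

As the level changes, the 1,3-dioxolan-2-yl member's reaction energy shifts by -5.0 kcal/mol, the 2-fluorophenyl member's by -6.7 kcal/mol; the difference reads +4.1 kcal/mol at B3LYP-D3(BJ)/def2-SVP and +2.4 kcal/mol at ωB97M-V/def2-TZVP and so changes by 1.7 kcal/mol.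

The count for this class covers 1,131 pairs built from 621 reactions: signs aside, the median is 7.4 kcal/mol for a reaction energy's shift and 0.5 kcal/mol for a difference's change, and 1.1 kcal/mol bounds the change in eight pairs out of ten; for the 879 pairs that can be ranked at B3LYP-D3(BJ)/def2-SVP, the ranking at ωB97M-V/def2-TZVP is the same in 798, reversed in none and too close to call in 81; this pair is part of that count.

For one more pair from the class, take the difference at ωB97M-V/def2-TZVP to be its value at B3LYP-D3(BJ)/def2-SVP: within 1.1 kcal/mol of that value eight times out of ten; the ranking is kept in 798 of 879 ranked pairs; one reaction energy alone shifts by 7.4 kcal/mol in the median, at least double the 0.5 kcal/mol of a difference; the accuracy of either level is not what these counts test.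

The rule, applied to this pair, misses by 1.7 kcal/mol, outside the 1.1 kcal/mol allowed; the 1,3-dioxolan-2-yl member stays the lower member, at B3LYP-D3(BJ)/def2-SVP and at ωB97M-V/def2-TZVP.

How often such an estimate holds was counted on some computed cases of the class; for further cases it may hold less often.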